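How do these two molecules join up, which bonds change, and how high is the barrier on the way?

Good question, and the place to begin is the drawing itself: `C[N-:1][N+:3]#[C:5]C(F)(F)F.CN(C)C(=O)[CH:9]=[CH2:8]>>CN(C)C(=O)[C@@H:9]1[C:5](C(F)(F)F)=[N:3][N:1](C)[CH2:8]1`. Take the partners one at a time. In `C[N-:1][N+:3]#[C:5]C(F)(F)F`, N1 carries a methyl group and a formal negative charge, N3 next to it carries a formal positive charge, and C5 is joined to N3 by a triple bond and carries the trifluoromethyl group. In `CN(C)C(=O)[CH:9]=[CH2:8]`, C9 carries the dimethylamide group and is joined by a double bond to C8, a methylene end. On the right stands `CN(C)C(=O)[C@@H:9]1[C:5](C(F)(F)F)=[N:3][N:1](C)[CH2:8]1`. Compare the two sides atom by atom. C5-C9 forms, N1-C8 forms, and a ring of five atoms closes through C5, N3, N1, C8 and C9. In that ring C9-C8 drops to a single bond, and C5-N3 is drawn as a double bond. The methyl group stays on N1, the trifluoromethyl group on C5 and the dimethylamide group on C9, so C5 and C9 are neighbours that each bear a group.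

The step drawn here, read from left to right, is a 1,3-dipolar cycloaddition of a nitrile imine to an alkene.

The drawing stops there, so now we need the calculation. Before we walk along the path, two conventions. Unless something else is named, barriers are counted from the complex of the two partners and given in electronic energy, in the gas phase, at B3LYP-D3(BJ)/def2-SVP. By bond order is meant the Wiberg bond order in the IAO basis.

Keep your eye on C5 and C9, and on N1 and C8, where the new bonds arise. At 4% of the stretch of the path in which the bonds change, the electronic energy at B3LYP-D3(BJ)/def2-SVP in the gas phase is 3.1 kcal/mol above the complex of the two partners, with C5-C9 at 2.72 Å (bond order 0.06), N1-C8 at 2.65 Å (0.07).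

With those same two atom pairs in view, where does the transition state lie? The transition state lies at 35% of the stretch of the path in which the bonds change. For the climb to that point, the computed value is a barrier of 5.8 kcal/mol above the complex of the two partners, in electronic energy at B3LYP-D3(BJ)/def2-SVP in the gas phase. Beside it stands a barrier of 9.1 kcal/mol above the complex of the two partners, in electronic energy at ωB97M-V/def2-TZVP//B3LYP-D3(BJ)/def2-SVP in the gas phase.

How far have the bond changes come at that transition state? Judged by how far the bond changes have come at the transition state, 22% on average (under 40% early, over 60% late), the transition state is early; the per cent of the stretch says where it lies on the way, which is another measure.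

Which of C5-C9 and N1-C8 has come further there? N1-C8 and C5-C9 are about equally far along at the transition state.

And over the whole path, do C5-C9 and N1-C8 change together or one after the other? Along the path N1-C8 and C5-C9 change together. Along the path the bonds change in one stage.

Go on along the path and look at C5-C9 and N1-C8 once more. At 96% of the stretch of the path in which the bonds change, the electronic energy at B3LYP-D3(BJ)/def2-SVP in the gas phase is 42.2 kcal/mol below the complex of the two partners, with C5-C9 at 1.70 Å (bond order 0.90), N1-C8 at 1.59 Å (0.91). At 96% of that stretch the path is not yet at its end: the energy there lies 20.6 kcal/mol above the minimum at the product end of the path. The calculation gives a reaction energy of -62.8 kcal/mol between the minima at the two ends of the path, in electronic energy at B3LYP-D3(BJ)/def2-SVP in the gas phase.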